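`CC(C)Cc1ccc[n:6]c1.[CH2:2]1[O:1][O:7]1`

The nitrogen N6 of the pyridine ring bears no substituent and has two ring carbons as neighbours. The isobutyl group sits on a ring carbon meta to N6, so one ring carbon stands between that position and N6. The partner is the three-membered ring of dioxirane, in which O1 is bonded to O7 and to the methylene carbon C2, and O7 is bonded to C2 as well. The reaction as drawn is `CC(C)Cc1ccc[n:6]c1.[CH2:2]1[O:1][O:7]1>>CC(C)Cc1ccc[n+:6]([O-:1])c1.[CH2:2]=[O:7]`. The step drawn here, read from left to right, is an oxidation of a pyridine at nitrogen to its N-oxide by a dioxirane. N6-O1 forms, while O1-O7 and O1-C2 break, and O1 ends up on N6. C2 and O7 leave as formaldehyde, and O7-C2 rises to a double bond.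

From these structures the forecaster reasoned that the lone pair on N6 would attack O1 and displace O7. It reasoned that the weak O1-O7 bond should make O1 a potent oxygen donor. The forecaster judged that this oxygen transfer should be easy for a good nucleophile. The step should be strongly downhill, and the forecaster inferred that the transition state should lie early. N6-O1 was expected to form as O1-O7 broke. O1-C2 would break only after that, and the forecaster concluded that N6-O1 would change before O1-C2. The path should then run in two stages under a single transition state.

Here the level is B3LYP-D3(BJ)/def2-SVP in the gas phase, energies are told in electronic energy and a barrier is measured from the complex of the two partners, save where something else is named. Bond orders are Wiberg bond orders in the IAO basis and charges are IAO charges. For the three bonds N6-O1, O1-O7 and O1-C2, at 2% of the stretch of the path in which the bonds change, the electronic energy at B3LYP-D3(BJ)/def2-SVP in the gas phase is 7.9 kcal/mol above the complex of the two partners, with N6-O1 at 2.22 Å (bond order 0.09), O1-O7 at 1.56 Å (0.87), O1-C2 at 1.37 Å (0.97).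

Where does the transition state lie? The transition state lies at 42% of the stretch of the path in which the bonds change. The blind forecast that the transition state would be early holds: early or late is judged here by the bond orders: on average the three forming and breaking bonds have come 36% of their way at the transition state (early under 40%, late over 60%), which makes it early; the place on the way, in per cent of the stretch, is a second measure. What do the three bonds look like at that point? At 42% of the stretch of the path in which the bonds change, the electronic energy at B3LYP-D3(BJ)/def2-SVP in the gas phase is 15.7 kcal/mol above the complex of the two partners, with N6-O1 at 1.78 Å (bond order 0.51), O1-O7 at 1.94 Å (0.45), O1-C2 at 1.45 Å (0.84).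

How high is the barrier? The calculation gives a 24.4 kcal/mol barrier in electronic energy above the complex of the two partners at ωB97M-V/def2-TZVP//B3LYP-D3(BJ)/def2-SVP in the gas phase. The path's own figure is a 15.7 kcal/mol barrier in electronic energy above the complex of the two partners at B3LYP-D3(BJ)/def2-SVP in the gas phase. The blind forecast of 12.0 kcal/mol for the barrier in electronic energy above the complex of the two partners at B3LYP-D3(BJ)/def2-SVP in the gas phase lies 3.7 kcal/mol under the calculated value.

Do the bonds change together or one after the other? Along the path O1-O7 changes before O1-C2. In figures, O1-O7 is half changed at 39% of the stretch of the path in which the bonds change, and O1-C2 is half changed at 66% of that stretch. On N6-O1 and O1-C2, the blind forecast that N6-O1 would change before O1-C2 along the path has the numbers leaning in its favour: they put N6-O1 ahead, though not by enough on every measure for a firm call. The forecast that the path would run in two stages does not hold: along the path the bonds change in one stage.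

Looking again at N6-O1, O1-O7 and O1-C2, at 99% of the stretch of the path in which the bonds change, the electronic energy at B3LYP-D3(BJ)/def2-SVP in the gas phase is 25.8 kcal/mol below the complex of the two partners, with N6-O1 at 1.27 Å (bond order 1.24), O1-O7 at 2.54 Å (0.05), O1-C2 at 2.07 Å (0.15). The point at 99% of that stretch is not the path's end: its energy stands 10.3 kcal/mol above the minimum at the product end of the path. The step has a reaction energy of -36.1 kcal/mol in electronic energy between the minima at the two ends of the path at B3LYP-D3(BJ)/def2-SVP in the gas phase.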